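In `NC(=O)[C@H:6]1[CH:5]=[CH:7][CH2:1]1`, the one substituent is a primary carboxamide group, and it stands on C6, a saturated ring carbon that also bears one hydrogen and is a stereocentre. The neighbours of C6 in the ring are C5, an alkene carbon with one hydrogen, and C1, a methylene carbon with two hydrogens. The fourth atom of the four-membered ring, C7, is the alkene partner of C5 and bears one hydrogen. C7 carries no substituent, and neither do C5 and C1. The step as drawn is `NC(=O)[C@H:6]1[CH:5]=[CH:7][CH2:1]1>>NC(=O)/[CH:6]=[CH:5]\[CH:7]=[CH2:1]`. As drawn, from left to right, this step is an electrocyclic ring opening of a cyclobutene.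

Around the ring, C6 is bonded to C5, C5 to C7 through the double bond, C7 to C1, and C1 back to C6. The single bond C6-C1 breaks, and the ring is lost with it. C6-C5 rises to a double bond, C7-C1 rises to a double bond, and C5-C7 drops to a single bond. No bond forms between atoms that were unbonded in the reactant. The bond from C6 to the amide carbon stays in place, and no bond within the amide group changes.

What is new in the product, `[CH2:1]=[CH:7]/[CH:5]=[CH:6]\C(N)=O`, is an open chain with two double bonds joined through C5-C7. C6 is now an alkene carbon bearing the amide group and one hydrogen, and it is no stereocentre. C1 is a terminal methylene carbon. As drawn, the amide carbon and C7 stand cis across C6-C5.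

Gas phase, electronic energies, barriers from the reactant at its lowest located minimum; the geometries come from B3LYP-D3(BJ)/def2-SVP. The barrier of this step: 33.8 kcal/mol at B3LYP-D3(BJ)/def2-SVP; 31.7 kcal/mol at B3LYP-D3(BJ)/def2-TZVP; the move, -2.1 kcal/mol. Among the 208 steps of its class computed alike the median move is -2.1 kcal/mol; between -2.4 kcal/mol and -1.6 kcal/mol lie eight of ten: this step lies inside that span. A next step of this class computed alike: its barrier at B3LYP-D3(BJ)/def2-SVP plus the class's median, give or take 0.5 kcal/mol, is what to expect at B3LYP-D3(BJ)/def2-TZVP: it held in eight of ten or more of these steps. On this step itself 33.8 kcal/mol with the median added gives 31.7 kcal/mol, 0.0 kcal/mol from the 31.7 kcal/mol at B3LYP-D3(BJ)/def2-TZVP: within that allowance.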